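Start at the reactant end of the path, before any bond has started to change. The whole step as drawn is `C[C@@H:4]1[CH:9]=[C:2](c2ccc(Cl)cc2)[CH2:1][S:5]1(=O)=O>>C/[CH:4]=[CH:9]/[C:2](c1ccc(Cl)cc1)=[CH2:1].O=[S:5]=O`. As drawn, from left to right, this step is a cheletropic loss of sulfur dioxide from a 3-sulfolene to a diene.

What is the molecule at this end of the path? The reactant, `C[C@@H:4]1[CH:9]=[C:2](c2ccc(Cl)cc2)[CH2:1][S:5]1(=O)=O`, is a five-membered ring of four carbons and one sulfur. Going round the ring from the sulfur, the atoms run S5, C4, C9, C2, C1 and back to S5. S5 carries two doubly bonded oxygens, which make it a sulfonyl group, and its other two bonds go to C4 and C1. The ring holds one carbon-carbon double bond, C9-C2.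

What does the reactant carry at these atoms? C4 bears a methyl group and one hydrogen, and it is a stereocentre. C1 is a methylene group, with two hydrogens and no other substituent. The two carbons bonded to S5 therefore differ: one carries a methyl group, the other carries hydrogens alone. C9 bears one hydrogen. C2 bears a phenyl ring with a chlorine para to the point of attachment, and C2 stands next to C1.

Which bonds break? C4-S5 breaks and C1-S5 breaks. Both of these bonds go to the same sulfur atom, and S5 leaves the ring with its two oxygens as `O=S=O`.

What becomes of the four carbons that stay behind? They remain linked as an open chain, C4, C9, C2, C1. C4-C9 rises to a double bond, and C2-C1 rises to a double bond. C9-C2 drops to a single bond. The result is the diene `[CH2:1]=[C:2](/[CH:9]=[CH:4]/C)c1ccc(Cl)cc1`. The methyl group stays on C4, the chlorophenyl group stays on the inner carbon C2, and C1 is now a methylene end. The double bond at C4 is drawn trans, and C4 is a stereocentre no longer.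

Does anything else move? Every hydrogen stays on the carbon that carried it, and the chlorophenyl ring is drawn alike on both sides. One molecule goes in and two come out.

How far a bond has come means the share that it has made of its change in Wiberg bond order between the path's two ends; energies are electronic, at B3LYP-D3(BJ)/def2-SVP, in the gas phase, counted from the minimum at the reactant end of the path. The step has a barrier of 19.3 kcal/mol and a reaction energy of +1.9 kcal/mol. The saddle point in numbers: C4-S5 2.48 Å (bond order 0.27) and C1-S5 2.09 Å (bond order 0.49). At the saddle point the two breaking bonds have come 50% of their way on the mean; its class, 408 steps computed alike, has a median of 54%, with eight of ten from 50% to 58%: this step lies at the lower edge of that span, within a point of its end. These steps split at their median reaction energy, +1.1 kcal/mol: the half with the lower reaction energies has its saddle points at a median of 54%, the other half at 55%: within a point of each other: in this class the two halves do not part; this step is of the half with the higher reaction energies. Beside two other classes computed alike, from the most downhill on, each with its median reaction energy and the median of how far the bonds have come at its saddle points: a retro-Diels-Alder loss of dinitrogen from a 3,6-dihydropyridazine to a diene, 274 steps: -31.5 kcal/mol, 38%; a 1,3-dipolar cycloaddition of a sulfine (a thiocarbonyl oxide) to an alkene, 299 steps: -30.6 kcal/mol, 37%; this step's class, 408 steps: +1.1 kcal/mol, 54%. In this step's class the bonds have come within 4 points of the class's median in eight of ten or more of the steps: so much to allow for on a next step of the class. This step's barrier is better taken from ωB97M-V/def2-TZVP, which on the same geometries gives 32.3 kcal/mol. For steps of this kind ωB97M-V/def2-TZVP puts the reaction energy about 13 kcal/mol higher than B3LYP-D3(BJ)/def2-SVP does, which would make it about +15 kcal/mol for this step. At ωB97M-V/def2-TZVP the median reaction energy for this step's class would be about +14 kcal/mol in place of +1.1 kcal/mol. At ωB97M-V/def2-TZVP the median reaction energy for the 1,3-dipolar cycloaddition of a sulfine to an alkene would be about -27 kcal/mol in place of -30.6 kcal/mol.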